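`C[C:4]1(C)[NH:8][C@H:9]1[C:7]#[N:2]`

Let me take stock of the bonds. C4-N2 forms. C4-C9 breaks. Those are the two changes in connectivity, and I write the whole step as `C[C:4]1(C)[NH:8][C@H:9]1[C:7]#[N:2]>>C[C:4]1(C)[N:2]=[C:7]=[CH:9][NH:8]1`.

I start from `C[C:4]1(C)[NH:8][C@H:9]1[C:7]#[N:2]`. It holds a three-membered ring of C4, N8 and C9. C4 carries two methyl groups. C9 carries a hydrogen and the cyano group, C7 joined to N2. N8 carries a hydrogen.

Now I move the bonds. C4 lets go of C9 and takes hold of N2, the outer end of the cyano group. C4 stays bonded to N8, and N8 stays bonded to C9. I trace the new ring: C4, N2, C7, C9, N8, back to C4. That is a five-membered ring, `C[C:4]1(C)[N:2]=[C:7]=[CH:9][NH:8]1`. In the drawing C7 now has a double bond on either side, one to N2 and one to C9. The bond C7-N2 drops to a double bond from the triple bond of the cyano group. Both methyl groups remain on C4 and are spectators.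

I commit to that picture. The saddle point and the minima on both sides were optimised at B3LYP-D3(BJ)/def2-SVP. The other levels are single points on those structures.

What is open? How high is the barrier for this step? How far does that number differ at the other levels? What does the dispersion term contribute?

I need a convention for energies: unless something else is named, an energy here is an electronic energy at B3LYP-D3(BJ)/def2-SVP in the gas phase, and a barrier is counted from the minimum at the reactant end of the path.

Shifts come before absolute values. I take the dispersion term as my opening check: at B3LYP-D3(BJ)/def2-SVP, in electronic energy, the D3(BJ) dispersion term moves the barrier, counted from the minimum at the reactant end of the path, by 0.5 kcal/mol, which counts as about the same. Next I change level: going from B3LYP-D3(BJ)/def2-SVP to ωB97M-V/def2-TZVP//B3LYP-D3(BJ)/def2-SVP, in electronic energy in the gas phase, moves the barrier, counted from the minimum at the reactant end of the path, by 0.9 kcal/mol, which counts as about the same.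

Now the barriers themselves, in that order of levels: the barrier in electronic energy above the minimum at the reactant end of the path in the gas phase, always with the saddle point and the minima on both sides as optimised at B3LYP-D3(BJ)/def2-SVP, comes to 93.5 kcal/mol at B3LYP-D3(BJ)/def2-SVP, 94.0 kcal/mol at B3LYP/def2-SVP and 92.6 kcal/mol at ωB97M-V/def2-TZVP.

The reaction energies get their own paragraph. For the geometry's own level the computation yields a reaction energy in electronic energy between the minima at the two ends of the path at B3LYP-D3(BJ)/def2-SVP in the gas phase that comes to 47.1 kcal/mol. With the dispersion term left out I find a reaction energy in electronic energy between the minima at the two ends of the path at B3LYP/def2-SVP//B3LYP-D3(BJ)/def2-SVP in the gas phase that comes to 48.0 kcal/mol. The remaining level has a reaction energy in electronic energy between the minima at the two ends of the path at ωB97M-V/def2-TZVP//B3LYP-D3(BJ)/def2-SVP in the gas phase that comes to 47.6 kcal/mol.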